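Which bonds change in `COC(=O)[c:6]1[cH:4][cH:1]oc(=O)[cH:5]1.CC(=O)[C:3]#[CH:7]>>COC(=O)[C:6]1=[CH:4][C@@H:1]2OC(=O)[C@H:5]1[CH:7]=[C:3]2C(C)=O`, and how high is its barrier?

No bond breaks outright here; two bonds have to be made, C5-C7 and C1-C3. As drawn, from left to right, this step is a Diels-Alder reaction of a 2-pyrone with an alkyne.

Take the partners in turn. The pyrone `COC(=O)[c:6]1[cH:4][cH:1]oc(=O)[cH:5]1` is a six-membered ring of five carbons and one oxygen. C1 bears a hydrogen and is bonded to the ring oxygen. C5 bears a hydrogen and is bonded to the ring's carbonyl carbon, which is itself bonded to that ring oxygen. Between C1 and C5 on the other side of the ring lie C4, which bears a hydrogen, and C6, which bears the methyl ester group. Drawn with alternating double bonds, the ring has double bonds at C5-C6 and C4-C1, joined by the single bond C6-C4.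

The alkyne `[CH:7]#[C:3]C(C)=O` has its triple bond at C7-C3. C7 is the terminal carbon and bears a hydrogen; C3 bears the acetyl group.

C5 is joined to C7, and C1 is joined to C3. C6-C4 rises to a double bond. C5-C6 and C4-C1 each drop to a single bond, and C7-C3 drops to a double bond.

The product `COC(=O)[C:6]1=[CH:4][C@@H:1]2OC(=O)[C@H:5]1[CH:7]=[C:3]2C(C)=O` has a new six-membered carbocycle, C1, C4, C6, C5, C7 and C3, bridged across C1 and C5 by the ring oxygen and the carbonyl carbon. C1 now bears its hydrogen, the ring oxygen, C4 and C3; C5 bears its hydrogen, the carbonyl carbon, C6 and C7.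

On geometries from B3LYP-D3(BJ)/def2-SVP throughout: electronic energies in the gas phase, with barriers from the separated molecules. Between B3LYP-D3(BJ)/def2-SVP and ωB97M-V/def2-TZVP this step's barrier moves by +4.7 kcal/mol: from 12.8 kcal/mol to 17.5 kcal/mol. Eight of ten of the 77 steps of its class computed alike show a move between +4.0 kcal/mol and +8.1 kcal/mol, with a median of +4.7 kcal/mol: this step lies inside that span. The barrier at B3LYP-D3(BJ)/def2-SVP with the class's median added came within 3.4 kcal/mol of the barrier at ωB97M-V/def2-TZVP in eight of ten or more of these steps: allow for as much on a next step of the class. On this step itself 12.8 kcal/mol with the median added gives 17.5 kcal/mol, 0.0 kcal/mol from the 17.5 kcal/mol at ωB97M-V/def2-TZVP: within that allowance; taken as it is, the barrier at B3LYP-D3(BJ)/def2-SVP misses that at ωB97M-V/def2-TZVP by 4.7 kcal/mol; this step is itself among the 77 steps counted.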